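`Cc1c[c:9]([CH3:2])[nH:1]c1`

Let us put the bonds on the board. C2-N1 forms and C2-C9 breaks. That is the whole list as drawn, and both bonds share the methyl carbon C2.

The reactant is `Cc1c[nH]c(C)c1`, with labels `Cc1c[c:9]([CH3:2])[nH:1]c1`. It is a five-membered ring that holds one nitrogen, N1, which bears a hydrogen. C9 is a ring carbon joined directly to N1, and it carries the methyl group C2. A further methyl group sits elsewhere on the ring and takes no part. The product is `CC1=C[NH+](C)[C-]=C1`, with labels `CC1=C[NH+:1]([CH3:2])[C-:9]=C1`. There the methyl group C2 stands on N1, which keeps its hydrogen and is drawn with a positive formal charge, and C9 has no substituent and is drawn with a negative formal charge. So a methyl group moves from one ring atom to its direct neighbour. C2, C9 and N1 are the reacting atoms, and at the transition state they form a ring of three atoms.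

We write our questions under the drawing. How long are the two changing bonds near the start of the stretch in which they change, and what does the energy amount to there? Where on that stretch does the transition state lie? How far has each bond come at that place? How high is the barrier?

Two conventions go on the board, so that we all mean the same things. On the bonding side, by bond order is meant the Wiberg bond order in the IAO basis, by charge the IAO charge. On the energy side, unless something else is named, an energy here is an electronic energy at B3LYP-D3(BJ)/def2-SVP in the gas phase, and a barrier is counted from the minimum at the reactant end of the path.

Now we walk along the path from the reactant end. At the opening point we look at the methyl carbon and its distances to C9 and to N1. The calculation finds that 5% into the stretch of the path in which the bonds change, the electronic energy at B3LYP-D3(BJ)/def2-SVP in the gas phase stands at 65.1 kcal/mol above the minimum at the reactant end of the path; C2-N1 is 2.18 Å long (bond order 0.03), C2-C9 is 1.72 Å long (0.94).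

Next we look for the top of the profile and ask the same things of the methyl carbon there: how long is each of its two contacts, and what bond order does each one carry? As for the place of the saddle point, the transition state lies at 62% of the stretch of the path in which the bonds change. At that place the calculation finds that 62% into the stretch of the path in which the bonds change, the electronic energy at B3LYP-D3(BJ)/def2-SVP in the gas phase stands at 114.0 kcal/mol above the minimum at the reactant end of the path; C2-N1 is 1.87 Å long (bond order 0.52), C2-C9 is 2.13 Å long (0.35). On the character of this saddle point, judged by how far the bond changes have come, the transition state is late.

We also ask where along the stretch each bond passes the midpoint of its own change. For the new bond, C2-N1 reaches half of its change at 60% of the stretch of the path in which the bonds change. For the old bond, C2-C9 reaches half of its change at 52% of that stretch. As to the form of the profile, the path has a single stage.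

That leaves the height. For the methyl shift the calculation gives a barrier of 114.0 kcal/mol in electronic energy above the minimum at the reactant end of the path at B3LYP-D3(BJ)/def2-SVP in the gas phase. On the same geometries the calculation gives a barrier of 110.9 kcal/mol in electronic energy above the minimum at the reactant end of the path at ωB97M-V/def2-TZVP//B3LYP-D3(BJ)/def2-SVP in the gas phase.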